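In `COC(=O)[N-:6][N+:1](C)=[CH2:5].C[C:4](CO)=[CH2:2]>>COC(=O)[N:6]1[N:1](C)[CH2:5][C@@:4](C)(CO)[CH2:2]1`, N1 of the left-hand molecule carries a positive formal charge, a methyl group and the methylene end C5, and its neighbour N6 carries a negative formal charge and a methyl ester group. On the alkene, C2 is an unsubstituted methylene end, and C4 bears a methyl group and a hydroxymethyl group. The new bonds C5-C4 and N6-C2 form, while C5-N1 and C4-C2 each drop to a single bond. The drawn product holds a five-membered ring. The step drawn here, read from left to right, is a 1,3-dipolar cycloaddition of an azomethine imine to an alkene.

From the structures alone, the forecaster reasoned that the dipole was stabilized only weakly beyond the ester and should be quite reactive. The forecaster assumed that the two alkyl-type substituents would make the alkene electron-rich enough to pair with the electrophilic methylene end of the dipole. The forecaster inferred a figure for the barrier from this pairing. For the reaction energy, the forecaster reasoned that two pi bonds would be traded for two sigma bonds and a saturated five-membered ring. It expected the loss of the stabilization of the charge-separated dipole to offset part of that gain, and it expected a downhill step.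

The next question is how high the climb to the saddle point is. Unless something else is named, barriers are counted from the separated molecules and given in electronic energy, in the gas phase, at ωB97M-V/def2-TZVP//B3LYP-D3(BJ)/def2-SVP. The calculation finds a barrier of 9.3 kcal/mol at ωB97M-V/def2-TZVP//B3LYP-D3(BJ)/def2-SVP in the gas phase, in electronic energy, above the separated molecules for the endo transition state. The blind forecast of 17.0 kcal/mol for the barrier in electronic energy above the separated molecules at ωB97M-V/def2-TZVP//B3LYP-D3(BJ)/def2-SVP in the gas phase came out 7.7 kcal/mol too high.

The same saddle point carries other numbers in other kinds of energy. Zero-point energy brings a barrier of 10.7 kcal/mol at ωB97M-V/def2-TZVP//B3LYP-D3(BJ)/def2-SVP in the gas phase, in electronic energy with zero-point energy, above the separated molecules. The enthalpy counterpart is a barrier of 10.2 kcal/mol at ωB97M-V/def2-TZVP//B3LYP-D3(BJ)/def2-SVP in the gas phase, in enthalpy, above the separated molecules. Going from electronic energy to enthalpy at B3LYP-D3(BJ)/def2-SVP in the gas phase moves the barrier, counted from the separated molecules, by 0.9 kcal/mol: the two values count as about the same. The move to free energy gives a barrier of 24.1 kcal/mol at ωB97M-V/def2-TZVP//B3LYP-D3(BJ)/def2-SVP in the gas phase, in free energy (harmonic, 1 atm), above the separated molecules. Going from electronic energy to free energy (harmonic, 1 atm) at B3LYP-D3(BJ)/def2-SVP in the gas phase raises the barrier, counted from the separated molecules, by 14.8 kcal/mol.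

The treatment of low modes after Grimme places the entropy of each vibration between that of a harmonic oscillator and that of a free rotor, closer to the rotor the softer the vibration, and it leaves zero-point energy and enthalpy harmonic. With that treatment the step has a barrier of 24.4 kcal/mol at ωB97M-V/def2-TZVP//B3LYP-D3(BJ)/def2-SVP in the gas phase, in free energy (low modes after Grimme, 1 atm), above the separated molecules. A change of standard state gives a barrier of 22.2 kcal/mol at ωB97M-V/def2-TZVP//B3LYP-D3(BJ)/def2-SVP in the gas phase, in free energy (harmonic, 1 M), above the separated molecules and a barrier of 22.5 kcal/mol at ωB97M-V/def2-TZVP//B3LYP-D3(BJ)/def2-SVP in the gas phase, in free energy (low modes after Grimme, 1 M), above the separated molecules.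

What remains is where the step leads. The path shows a -32.9 kcal/mol reaction energy at B3LYP-D3(BJ)/def2-SVP in the gas phase, in electronic energy, between the minima at the two ends of the path. The step has a -38.2 kcal/mol reaction energy at ωB97M-V/def2-TZVP//B3LYP-D3(BJ)/def2-SVP in the gas phase, in electronic energy, between the minima at the two ends of the path. The calculation adds a -54.5 kcal/mol reaction energy at ωB97M-V/def2-TZVP//B3LYP-D3(BJ)/def2-SVP in the gas phase, in electronic energy, between the separate, relaxed molecules of the two sides. The blind forecast of -33.0 kcal/mol for the reaction energy in electronic energy between the separate, relaxed molecules of the two sides at ωB97M-V/def2-TZVP//B3LYP-D3(BJ)/def2-SVP in the gas phase came out 21.5 kcal/mol too high.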